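Start with the groups. In `CC(=O)[CH:8]=[N+:3]=[N-:4]`, C8 carries an acetyl group and one hydrogen, so the carbonyl carbon of that acetyl group sits directly next to a reacting atom. The chain runs on from C8 through N3 to the terminal N4, all drawn with double bonds: N3 bears the formal positive charge, N4 the formal negative one. In `C[C:6](C1CC1)=[S:7]`, C6 carries a methyl group and a cyclopropyl group and is double-bonded to S7. So C6 has no hydrogen on it, and one of its neighbours is a carbon of a three-membered ring. The product as drawn is `CC(=O)[C@H:8]1[N:3]=[N:4][C@@:6](C)(C2CC2)[S:7]1`. The step drawn here, read from left to right, is a 1,3-dipolar cycloaddition of a diazo compound to a thiocarbonyl group. Note the pairing of the ends: the termini of the diazo chain are C8 and N4, and the atoms of the thiocarbonyl group are C6 and S7. Here C8 links to S7 and N4 links to C6, so sulfur ends up on the carbon with the acetyl group, and the nitrogen end on the carbon with the methyl and cyclopropyl groups. Two bonds form: C8-S7 and N4-C6. C8-N3 drops to a single bond, and S7-C6 drops to a single bond. The acetyl, methyl and cyclopropyl groups are drawn unchanged. New in the product is the ring of C8, N3, N4, C6 and S7, with no formal charges left. C8 now bears hydrogen, the acetyl group, N3 and S7; C6 now bears the methyl group, the cyclopropyl group, N4 and S7, and both are drawn as stereocentres. Counted from the separated molecules: electronic energies, gas phase, geometries from B3LYP-D3(BJ)/def2-SVP throughout. This step's barrier is 7.3 kcal/mol at B3LYP-D3(BJ)/def2-SVP and 11.3 kcal/mol at B3LYP-D3(BJ)/def2-TZVP: it moves by +4.0 kcal/mol. Eight of ten of the 34 steps of its class computed alike show a move between +2.2 kcal/mol and +4.0 kcal/mol, with a median of +3.1 kcal/mol: this step lies at the upper edge of that span. In eight of ten or more of these steps the class's median, added to the barrier at B3LYP-D3(BJ)/def2-SVP, gave the barrier at B3LYP-D3(BJ)/def2-TZVP to within 0.9 kcal/mol: on a next step of the class computed alike allow for that much. For this step too the sum came within the allowance: 10.4 kcal/mol, 0.9 kcal/mol from its barrier at B3LYP-D3(BJ)/def2-TZVP; with nothing added the two barriers lie 4.0 kcal/mol apart; this step is one of the 34 steps counted.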